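The forecaster thought of a swap on seeing the two small molecules. The reaction as drawn is `C/[N:8]=[CH:7]\O.C=[CH:9][N:2](C)C>>C=[CH:9][N:8](C)[C@H:7](O)[N:2](C)C`. Partner A is `C/[N:8]=[CH:7]\O`, which bears C7 and N8, and partner B is `C=[CH:9][N:2](C)C`, which bears N2 and C9.

Read the drawing as you would any scheme on a whiteboard. In partner B, N2 carries two methyl groups and sits on C9, the inner carbon of a vinyl group. In partner A, C7 carries a hydroxyl group and a double bond to N8, and N8 carries a methyl group. In the product the vinyl group sits on N8 and the dimethylamino group sits on C7, so C7 ends up with four single bonds: to the hydroxyl oxygen, to N2, to N8 and to a hydrogen. Getting there takes three changes of connection: N2-C7 forms, C9-N8 forms and N2-C9 breaks, while C7-N8 drops to a single bond. N2, C7, N8 and C9 are the atoms that make up the ring of four at the transition state.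

The forecaster judged this four-centre shift to be disfavoured by its orbitals. It also reasoned that a strong carbon-nitrogen single bond had to be cut along the way. The forecaster expected a barrier beyond what a polar addition alone would cost. It thought that nothing around the two molecules would ease the separation of charge. The forecaster reasoned that two bonds were forming while one broke and that the product would gain no great stabilisation, so the transition state should sit roughly midway. The forecaster pictured both new bonds still stretched at that point. It reasoned that N2-C7 would be the shorter of the two, with the better nucleophile attacking the more electrophilic carbon. C9-N8 was expected to be the longer one, joining two less polarised partners.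

Now for the calculation. The path runs in one stage, and the saddle point has a single imaginary frequency of 368i cm-1. Energies come next, and they need a convention. The level is ωB97M-V/def2-TZVP//B3LYP-D3(BJ)/def2-SVP in the gas phase and the energies are given in electronic energy, unless something else is named; a barrier is counted from the complex of the two partners. Across the step the calculation places a reaction energy of -9.6 kcal/mol in electronic energy between the minima at the two ends of the path at ωB97M-V/def2-TZVP//B3LYP-D3(BJ)/def2-SVP in the gas phase. How high is the pass on the way? On the geometries optimised at B3LYP-D3(BJ)/def2-SVP, the saddle point's and those of the minima on both sides, the barrier in electronic energy above the complex of the two partners in the gas phase comes to 59.6 kcal/mol at B3LYP-D3(BJ)/def2-SVP, 57.6 kcal/mol at M06-2X/def2-TZVP and 57.3 kcal/mol at ωB97M-V/def2-TZVP. The blind forecast of 48.0 kcal/mol for the barrier in electronic energy above the complex of the two partners at ωB97M-V/def2-TZVP//B3LYP-D3(BJ)/def2-SVP in the gas phase came out 9.3 kcal/mol too low.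

What does it cost to push each molecule into its place in the ring? Partner A takes 47.8 kcal/mol of electronic energy to distort partner A into its transition-state shape at B3LYP-D3(BJ)/def2-SVP in the gas phase. Partner B takes 28.3 kcal/mol of electronic energy to distort partner B into its transition-state shape at B3LYP-D3(BJ)/def2-SVP in the gas phase. Once in shape, the two meet with an electronic interaction energy of -22.2 kcal/mol between the two distorted partners at the transition state at B3LYP-D3(BJ)/def2-SVP in the gas phase.

A synthetic chemist will want to see the ring itself, so take its bonds one at a time. The optimised structure has an N2-C7 distance of 1.58 Å at the transition state. The forecast of 1.85 Å for N2-C7 came out 0.27 Å too long. The finished bond comes with an N2-C7 distance of 1.46 Å at the product end of the path. The second bond being made shows a C9-N8 distance of 1.90 Å at the transition state. The forecast of 2.00 Å for C9-N8 came out 0.10 Å too long, which counts as a hit. Its finished form has a C9-N8 distance of 1.38 Å at the product end of the path. The bond on its way out starts with an N2-C9 distance of 1.38 Å at the reactant end of the path and reaches an N2-C9 distance of 1.56 Å at the transition state. C9-N8 at the transition state, 1.90 Å, is longer than N2-C9, 1.56 Å.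

Lengths are only part of the story, and electrons can be counted as well. Charges are IAO charges and bond orders are Wiberg bond orders in the IAO basis, at B3LYP-D3(BJ)/def2-SVP. On the charges, partner A has taken up 0.21 e of charge at the transition state and partner B has given up 0.21 e of charge at the transition state. N2 goes from -0.16 e on N2 at the reactant end of the path to 0.01 e on N2 at the transition state. N8 goes from -0.32 e on N8 at the reactant end of the path to -0.44 e on N8 at the transition state.

How far has each bond come at the top of the pass? The saddle point has N2-C7 with a bond order of 0.79, C9-N8 with a bond order of 0.45 and N2-C9 with a bond order of 0.81. The old double bond of partner A appears as C7-N8 with a bond order of 1.16. N2-C7 stands at 80% of its change in bond order. C9-N8 stands at 39% of its change in bond order. N2-C9 stands at 31% of its change in bond order. As for the sequence, along the path N2-C7 changes before C9-N8. The motion over the pass tells its own part of this: C9-N8 makes up 81% of the stretching of the three forming and breaking bonds in the imaginary mode. The step as a whole has a synchronicity of 0.70 at the transition state. The three forming and breaking bonds have made 50% of their change in bond order on average at the transition state. The blind forecast that the transition state would be central holds: the saddle point is central.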